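Student: When this four-membered anhydride falls apart, which bond goes, where does the top of the path lie, and how high is it?

Start with what is drawn. The reactant `C[CH:2]1[C:7](=O)[O:9][C:6]1=O` is a ring of four atoms: C2, C7, O9 and C6. C2 carries a methyl group and a hydrogen. C7 and C6 each carry a carbonyl oxygen outside the ring, and O9 joins these two carbons. The products are `C[CH:2]=[C:7]=O` and `O=[C:6]=[O:9]`. To get there, C2-C6 breaks and C7-O9 breaks. These two bonds lie opposite each other in the ring. The two ring bonds that remain are kept, one in each fragment: C2-C7 rises to a double bond, and C6-O9 rises to a double bond as well.

A forecaster who saw only these structures thought about them as follows. The forecaster reasoned that the acyl-oxygen bond is polarised and could stretch while its electrons stay on the oxygen. The forecaster thought that the carbon-carbon bond has no such polarity, so its cleavage should become easy only once the ketene part is forming. It therefore expected the acyl-oxygen bond to change before the carbon-carbon bond, with everything passing through one saddle point and no intermediate. The forecaster argued that the release of the ring and the stable small fragment should keep the saddle point from coming late, yet two bonds would still have to be loosened, and so it guessed a central position. For the height, the forecaster judged that breaking two bonds should be costly but that opening the small ring would lessen the cost.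

Now walk along the computed path. Two conventions come in here: bond orders are Wiberg bond orders in the IAO basis and charges are IAO charges, and what follows is electronic energy at B3LYP-D3(BJ)/def2-SVP in the gas phase wherever nothing else is named, with each barrier counted from the minimum at the reactant end of the path.

Look at the ring close to the top, and compare the two breaking bonds in length and bond order. 51% into the stretch of the path in which the bonds change, the electronic energy at B3LYP-D3(BJ)/def2-SVP in the gas phase stands at 33.4 kcal/mol above the minimum at the reactant end of the path; C2-C6 is 1.70 Å long (bond order 0.67), C7-O9 is 2.15 Å long (0.23).

How high is the top itself? The path passes over a barrier in electronic energy above the minimum at the reactant end of the path at B3LYP-D3(BJ)/def2-SVP in the gas phase that comes to 33.7 kcal/mol. On the same geometries, the second method yields a barrier in electronic energy above the minimum at the reactant end of the path at ωB97M-V/def2-TZVP//B3LYP-D3(BJ)/def2-SVP in the gas phase that comes to 35.0 kcal/mol. Regarding this height, the blind forecast of 27.0 kcal/mol for the barrier in electronic energy above the minimum at the reactant end of the path at B3LYP-D3(BJ)/def2-SVP in the gas phase came out 6.7 kcal/mol too low.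

And the position of the summit along the way? The blind forecast that the transition state would be central holds: judged by how far the bond changes have come, the transition state is central.

Next, move beyond the summit and look again at the same two bonds, asking what still connects the two fragments. 73% into the stretch of the path in which the bonds change, the electronic energy at B3LYP-D3(BJ)/def2-SVP in the gas phase stands at 27.3 kcal/mol above the minimum at the reactant end of the path; C2-C6 is 1.94 Å long (bond order 0.34), C7-O9 is 2.38 Å long (0.04).

That leaves the two questions about the course of the path. As for the sequence, the blind forecast that C7-O9 would change before C2-C6 along the path holds: along the path C2-C6 lags behind C7-O9. On the number of stages, the forecast that the path would run in one stage holds: the path has a single stage.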